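On seeing `CC(C)(C)/[C:8](=[N:3]/[CH3:6])[O:9]C` beside `C[O:9][CH3:6]` and `CC(C)(C)[C:8]#[N:3]`, the forecaster thought of a methyl group handed from one heteroatom to another inside a small ring. The drawn structures say what has to change. In the reactant C6 is the methyl carbon on N3, and O9 sits on C8. In the products C6 is bonded to O9, and N3 and C8 share a triple bond. So C6-O9 forms, N3-C6 breaks and C8-O9 breaks, and the reacting atoms form a ring of four.

What would have to be known to name a barrier? The forecaster reasoned that a four-centre transfer of an alkyl group should be intrinsically costly. It reasoned that the migrating methyl would need partial bonds to N3 and O9 at once, and that the small ring would force poor overlap. The developing nitrile was expected to help, but the forecaster judged that this would do little against the cost of the methyl transfer itself. A high barrier was therefore expected.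

What of the lengths? The forecaster reasoned that methyl transfers between heteroatoms should show a stretched arrangement, so the forming C6-O9 was expected to be long. It expected C8-O9 to be lengthened well beyond a normal single bond but not gone, since the forecaster thought that the nitrile could only be complete once the oxygen had departed. With bond making and bond breaking both expected to be partial, the forecaster concluded that the transition state should be central.

The energies are electronic energies at B3LYP-D3/TZVP in the gas phase, each side as the set optimised it, each molecule on its own: the energies and the saddle point come from the RGD1 data set, which assigned the saddle point to this reaction with a trained classifier and reports no path followed from it at a DFT level. Ours are the bond orders (Wiberg, IAO basis) and the IAO charges, at B3LYP-D3(BJ)/def2-SVP on the set's geometries.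

How long is the new bond at the saddle point? The optimised structure has C6-O9 at 1.99 Å at the transition state. On that length, the forecast of 2.05 Å for C6-O9 came out 0.06 Å too long, which counts as a hit. The methyl carbon's other partner is N3, and the geometry shows N3-C6 at 2.26 Å. Next comes the bond between the imidate carbon and its oxygen: the calculation finds C8-O9 at 1.59 Å. The forecast of 1.85 Å for C8-O9 came out 0.26 Å too long.

Lengths alone do not say what share of its change each bond has made. In bond orders, the saddle point has C6-O9 with a bond order of 0.43 and N3-C6 with a bond order of 0.42. Expressed as shares: C6-O9 stands at 44% of its change in bond order, and N3-C6 stands at 60% of its change in bond order. For the third bond, C8-O9 stands at 36% of its change in bond order. The linkage that becomes the nitrile appears as C8-N3 with a bond order of 2.23. What does the whole amount to? The three forming and breaking bonds have made 46% of their change in bond order on average. Where the saddle point lies between the two sides: the blind forecast that the transition state would be central holds: the saddle point is central.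

How do the two sides compare in energy? The computed energies give a reaction energy that comes to 5.3 kcal/mol. For the way back there is a reverse barrier of 79.1 kcal/mol above the separate products. And how high is the forward climb? It comes out as an 84.4 kcal/mol barrier above the reactant. As to this height, the blind forecast of 58.0 kcal/mol for the barrier came out 26.4 kcal/mol too low.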